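Which groups sit on the reacting atoms of `c1ccc(-c2cn[c:6]([N:2]=[N+:8]=[N-:1])[n:3]c2)nc1>>c1ccc(-c2cn[c:6]3[n:2][n:8][n:1][n:3]3c2)nc1`? C6 carries the azide group through N2. N2 is bonded to N8, which bears the formal positive charge, and N8 is bonded to N1, which bears the formal negative charge. C6 belongs to a six-membered ring with two nitrogens and stands between them: one is N3, the other carries no label. The ring carbon three bonds away from C6 in either direction carries a pyridine ring, joined through the carbon next to the pyridine nitrogen. That group is bonded to none of the labelled atoms.

Which bond must form to lead from one side of the reaction to the other? The chain from C6 to N1 is three bonds long and N3 is bonded to C6, so a bond between N1 and N3 closes a ring of five atoms: C6, N2, N8, N1 and N3. N3-N1 forms within one molecule, with no second partner on either side of the arrow.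

What does the product look like? The product, `c1ccc(-c2cn[c:6]3[n:2][n:8][n:1][n:3]3c2)nc1`, has lost the open azide chain. In its place stands a five-membered ring of one carbon and four nitrogens, which shares C6 and N3 with the six-membered ring. N3 now has three ring bonds. C6-N2 gains double-bond character. The product as drawn bears no formal charges, and the pyridine ring stands on the same carbon as before. Reactant and product are isomers.

How high is the saddle point between these two structures?

Energies are electronic, at B3LYP-D3(BJ)/def2-SVP; the barrier is counted from the minimum at the reactant end of the path; each number in a solvent rests on single points at the gas-phase geometries and is set against the gas phase; 0.5 kcal/mol or less counts as about the same. The calculation gives the ring closure a barrier of 24.2 kcal/mol in the gas phase.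

Acetonitrile lowers the barrier by 1.5 kcal/mol in the conductor-like model and lowers it by 2.4 kcal/mol in SMD. Toluene lowers the barrier by 0.7 kcal/mol in the conductor-like model and lowers it by 1.4 kcal/mol in SMD. Of the two solvents in the conductor-like model, acetonitrile gives the lower barrier, by 0.8 kcal/mol.

The charges are IAO charges. The labelled atoms are C6 and N3 of the ring that carries the azide group, together with N2, N8 and N1 of that group, and the bonds that change at them are N3-N1, which forms, C6-N2, which gains double-bond character, N2-N8, which loses double-bond character, and N8-N1. The labelled atoms bear 0.38 e less charge, whatever its sign, at the transition state than at the reactant end of the path. Of every 100 steps computed alike whose labelled atoms bear over 0.10 e less charge, signs aside, at the transition state, acetonitrile in the conductor-like model lowers the barrier in 31, leaves it about the same in 36 and raises it in 33: this step is one of the 31 with the lower barrier; in SMD acetonitrile lowers this step's barrier.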